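The bonds to make and break stand in this reaction: `CC[CH:1](CC)[CH2:6][S@:9](C)=[O:8]>>CC[C:1](CC)=[CH2:6].C[S:9][OH:8]`. H1-O8 forms, and H1-C1 and C6-S9 break. What are you starting from? C1 carries two ethyl groups and H1, and it is joined to C6, a methylene carbon. C6 is bonded to S9, and S9 bears a methyl group and O8. What becomes of these atoms? H1 leaves C1 and ends on O8, S9 lets go of C6, S9-O8 drops to a single bond, and C1-C6 rises to a double bond. So you get two molecules: `[CH2:6]=[C:1](CC)CC`, which holds that double bond, and `C[S:9][OH:8]`, where S9 keeps the methyl group and O8, and O8 now holds the former H1.

The step drawn here, read from left to right, is a sulfoxide syn elimination.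

Now carry some questions forward. How high is the saddle point between those two ends? When somebody quotes a barrier for it, what kind of energy is meant, counted from where, and with which method? Will you meet one number or several?

We need a convention before any energy: here the level is ωB97M-V/def2-TZVP//B3LYP-D3(BJ)/def2-SVP in the gas phase, energies are told in electronic energy and a barrier is measured from the reactant at its lowest located minimum, save where something else is named. On that convention, the step faces a 36.4 kcal/mol barrier at ωB97M-V/def2-TZVP//B3LYP-D3(BJ)/def2-SVP in the gas phase, in electronic energy, above the reactant at its lowest located minimum.

Is that the barrier, full stop? It is one way of quoting it. Hold the geometries fixed and swap only the method behind the energies. What comes out? On the geometries optimised at B3LYP-D3(BJ)/def2-SVP, the saddle point's and those of the minima on both sides, the barrier in electronic energy above the reactant at its lowest located minimum in the gas phase comes to 23.9 kcal/mol at B3LYP-D3(BJ)/def2-SVP, 30.6 kcal/mol at B3LYP-D3(BJ)/def2-TZVP, 30.1 kcal/mol at M06-2X/6-311+G(d,p), 35.0 kcal/mol at M06-2X/def2-TZVP and 36.4 kcal/mol at ωB97M-V/def2-TZVP.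

How far does each of these sit from the method that made the geometries? Staying with one functional, with B3LYP-D3(BJ)/def2-SVP as the reference, B3LYP-D3(BJ)/def2-TZVP//B3LYP-D3(BJ)/def2-SVP gives a barrier, counted from the reactant at its lowest located minimum, that is 6.7 kcal/mol higher, in electronic energy in the gas phase. Changing the functional, with B3LYP-D3(BJ)/def2-SVP as the reference, M06-2X/6-311+G(d,p)//B3LYP-D3(BJ)/def2-SVP gives a barrier, counted from the reactant at its lowest located minimum, that is 6.2 kcal/mol higher, in electronic energy in the gas phase. Keeping that new functional and changing the basis set, with B3LYP-D3(BJ)/def2-SVP as the reference, M06-2X/def2-TZVP//B3LYP-D3(BJ)/def2-SVP gives a barrier, counted from the reactant at its lowest located minimum, that is 11.1 kcal/mol higher, in electronic energy in the gas phase.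

What about the surroundings of the molecule? Four further calculations replace the vacuum with a continuum, using two solvents and two models of each. For the one solvent, going from the gas phase to a conductor-like polarizable continuum model of acetonitrile at B3LYP-D3(BJ)/def2-SVP, in electronic energy, raises the barrier, counted from the reactant at its lowest located minimum, by 3.0 kcal/mol. With the second model of that solvent, going from the gas phase to the SMD (solvation model based on density) continuum model of acetonitrile at B3LYP-D3(BJ)/def2-SVP, in electronic energy, raises the barrier, counted from the reactant at its lowest located minimum, by 2.3 kcal/mol. Turning to the other solvent, going from the gas phase to a conductor-like polarizable continuum model of toluene at B3LYP-D3(BJ)/def2-SVP, in electronic energy, raises the barrier, counted from the reactant at its lowest located minimum, by 1.6 kcal/mol. With its second model, going from the gas phase to the SMD (solvation model based on density) continuum model of toluene at B3LYP-D3(BJ)/def2-SVP, in electronic energy, moves the barrier, counted from the reactant at its lowest located minimum, by 1.0 kcal/mol: the two values count as about the same.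

And where does the step lead? The path has a reaction energy of 8.6 kcal/mol at ωB97M-V/def2-TZVP//B3LYP-D3(BJ)/def2-SVP in the gas phase, in electronic energy, between the minima at the two ends of the path. It also has a reaction energy of -1.4 kcal/mol at B3LYP-D3(BJ)/def2-SVP in the gas phase, in electronic energy, between the minima at the two ends of the path.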